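`C[CH:7]=[O:9].C[C:2]1([CH3:8])O[CH2:5]1`

A methyl group and a hydrogen sit on the carbonyl carbon C7 of the aldehyde `CC=O`, and the oxirane `C[C:2]1([CH3:8])[CH2:5]O1` carries two methyl groups on its ring carbon C2, one of them being C8, with the ring methylene C5 as the neighbouring ring carbon; the reaction as drawn is `C[CH:7]=[O:9].C[C:2]1([CH3:8])O[CH2:5]1>>C[CH:7]([OH:9])[CH2:5]O[C:2](C)=[CH2:8]`. In this step a carbon-carbon bond forms, a hydrogen-oxygen bond forms, a carbon-carbon bond breaks, a carbon-hydrogen bond breaks, a carbon-carbon single bond becomes a double bond and a carbon-oxygen double bond becomes a single bond; the steps of its class, steps that start from two molecules, taken from a public data set and computed anew, all share this pattern of bonds between the same elements. The sorting looks at the changing bonds and at which of them share an atom, at nothing beyond in the molecules; the members hold up to 10 non-hydrogen atoms. The three-membered ring of the oxirane consists of C2, C5 and the ring oxygen, so C2 and C5 are directly bonded in the reactant. The methyl carbon C8 carries H8 among its three hydrogens, and O9 is the carbonyl oxygen of the aldehyde. C2-C5 breaks, which opens the three-membered ring at its carbon-carbon edge. C5-C7 forms, joining the two molecules through the ring methylene and the carbonyl carbon. C8-H8 breaks and H8-O9 forms in the same step. C7-O9 drops to a single bond, and C2-C8 rises to a double bond. At the saddle point the reacting atoms C5, C7, O9, H8, C8 and C2 form a ring of six atoms, each of whose links is one of the changing bonds. What is new in the product `[CH2:8]=[C:2](C)O[CH2:5][CH:7](C)[OH:9]` is a hydroxyl group on C7, a double bond from C2 to the terminal methylene C8, and an enol ether oxygen standing between C2 and C5.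

Both barriers count from the separated molecules, at B3LYP-D3(BJ)/def2-SVP in the gas phase, with geometries and harmonic frequencies of that level; in this class two molecules meet at the saddle point. No vibration is ever at rest; what all of them keep at absolute zero is the zero-point energy, and its change enters the barrier. -1.0 kcal/mol: that is the correction of this step, whose barrier is 52.5 kcal/mol in electronic energy and 51.5 kcal/mol with zero-point energy. Among 48 steps of this class the correction runs from -3.6 kcal/mol to -0.9 kcal/mol in four cases of five, with -2.1 kcal/mol as its median; the step told here lies inside that range. A margin of 1.5 kcal/mol around the electronic barrier less 2.1 kcal/mol took in at least four in five of these steps: keep it for a further step. Checked on this step itself: 50.4 kcal/mol from the rule, 51.5 kcal/mol from the calculation, a distance of 1.1 kcal/mol, inside the margin.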